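`C/[N:4]=[CH:7]/[O:6][c:1]1ccc(-c2ccncc2)cn1`

Reading the drawing first: C1 is a pyridine ring carbon next to the ring nitrogen, and it carries O6. O6 links to C7, which has one hydrogen and a double bond to N4, and N4 bears a methyl group. A second pyridine ring hangs on the first, para to C1. The reaction as drawn: `C/[N:4]=[CH:7]/[O:6][c:1]1ccc(-c2ccncc2)cn1>>C[N:4]([CH:7]=[O:6])[c:1]1ccc(-c2ccncc2)cn1`. As drawn, from left to right, this step is a Chapman rearrangement. C1-N4 forms and C1-O6 breaks, while O6-C7 rises to a double bond and C7-N4 drops to a single bond.

The forecaster pictured one intramolecular move through a tight arrangement of N4, C7, O6 and C1. The forecaster reasoned that the ring nitrogen next to C1 and the pyridyl substituent would absorb the negative charge building at the transition state. Against that, the angle demands of the arrangement and the weak nucleophilicity of N4 were expected to keep the barrier up. The product was expected to lie below the reactant, since a carbonyl group and an amide should be worth more than a carbon-nitrogen double bond plus an aryl ether linkage. The forecaster thought the product nitrogen would also conjugate with the pyridine ring.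

Now the height of the climb. What follows is electronic energy at ωB97M-V/def2-TZVP on geometries from B3LYP-D3(BJ)/def2-SVP in the gas phase, with each barrier counted from the reactant at its lowest located minimum, wherever nothing else is named. Climbing to the saddle point takes a barrier of 38.7 kcal/mol above the reactant at its lowest located minimum, in electronic energy at ωB97M-V/def2-TZVP//B3LYP-D3(BJ)/def2-SVP in the gas phase. The blind forecast of 35.0 kcal/mol for the barrier in electronic energy above the reactant at its lowest located minimum at ωB97M-V/def2-TZVP//B3LYP-D3(BJ)/def2-SVP in the gas phase turned out 3.7 kcal/mol too low.

Next, the kind of energy. Zero-point energy comes first, giving a barrier of 37.2 kcal/mol above the reactant at its lowest located minimum, in electronic energy with zero-point energy at ωB97M-V/def2-TZVP//B3LYP-D3(BJ)/def2-SVP in the gas phase. Enthalpy then gives a barrier of 37.1 kcal/mol above the reactant at its lowest located minimum, in enthalpy at ωB97M-V/def2-TZVP//B3LYP-D3(BJ)/def2-SVP in the gas phase. The free energy of activation is the gap in free energy between the transition state and the reactant, the quantity a rate constant depends on. For this quantity the calculation has a barrier of 37.6 kcal/mol above the reactant at its lowest located minimum, in free energy (harmonic, 1 atm) at ωB97M-V/def2-TZVP//B3LYP-D3(BJ)/def2-SVP in the gas phase. Low modes after Grimme give a barrier of 37.4 kcal/mol above the reactant at its lowest located minimum, in free energy (low modes after Grimme, 1 atm) at ωB97M-V/def2-TZVP//B3LYP-D3(BJ)/def2-SVP in the gas phase. Switching the standard state leaves me with a barrier of 37.6 kcal/mol above the reactant at its lowest located minimum, in free energy (harmonic, 1 M) at ωB97M-V/def2-TZVP//B3LYP-D3(BJ)/def2-SVP in the gas phase. With the Grimme low modes it comes to a barrier of 37.4 kcal/mol above the reactant at its lowest located minimum, in free energy (low modes after Grimme, 1 M) at ωB97M-V/def2-TZVP//B3LYP-D3(BJ)/def2-SVP in the gas phase.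

So far every barrier has been counted from the same zero. A second starting point gives a barrier of 39.2 kcal/mol above the minimum at the reactant end of the path, in electronic energy at ωB97M-V/def2-TZVP//B3LYP-D3(BJ)/def2-SVP in the gas phase.

Now where the step leads. The step ends at a -21.9 kcal/mol reaction energy between the reactant and the product, each at its lowest located minimum, in electronic energy at ωB97M-V/def2-TZVP//B3LYP-D3(BJ)/def2-SVP in the gas phase. The blind forecast of -17.0 kcal/mol for the reaction energy in electronic energy between the reactant and the product, each at its lowest located minimum at ωB97M-V/def2-TZVP//B3LYP-D3(BJ)/def2-SVP in the gas phase turned out 4.9 kcal/mol too high. The two path ends have a -21.1 kcal/mol reaction energy between the minima at the two ends of the path, in electronic energy at ωB97M-V/def2-TZVP//B3LYP-D3(BJ)/def2-SVP in the gas phase. The same path ends also carry a -25.2 kcal/mol reaction energy between the minima at the two ends of the path, in electronic energy at B3LYP-D3(BJ)/def2-SVP in the gas phase.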